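Which bonds between which labelled atoms have to be made and broken in `O=[N+]([O-])c1ccc([C:1]#[N+:8][CH2-:7])cc1.C[N:2]=[CH2:5]>>C[N:2]1[CH2:7][N:8]=[C:1](c2ccc([N+](=O)[O-])cc2)[CH2:5]1`, and what stands at those atoms?

As drawn, from left to right, this step is a 1,3-dipolar cycloaddition of a nitrile ylide to an imine.

C1-C5 and C7-N2 are the two bonds to be made. None has to be broken outright: C5-N2 drops to a single bond. The nitrile ylide is a chain of three heavy atoms, C7, N8 and C1, with a benzene ring on C1. A nitro group stands para to C1 on that ring. C7 is a methylene carbon and carries the formal negative charge. It is singly bonded to N8, which carries the formal positive charge, and a triple bond joins N8 to C1. The imine has a double bond between C5 and N2. C5 is a methylene end with two hydrogens, and N2 bears a methyl group. The two ends of the ylide meet the two ends of the imine crosswise in atom type: C1, a carbon, takes the carbon C5, and C7, also a carbon, takes the nitrogen N2. What is new in the product is a neutral ring of five atoms, running C1, C5, N2, C7, N8 and back to C1. In it a double bond joins N8 to C1, C1 bears the nitrophenyl ring and C5, and N2 bears its methyl group, C5 and C7.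

B3LYP-D3(BJ)/def2-SVP, gas phase, for energies, geometries and harmonic frequencies alike; in this class two molecules meet at the saddle point, and both barriers count from the separated molecules.

To the electronic barrier is added the change in zero-point energy, the energy that a molecule's vibrations keep even at absolute zero.

This step's barrier: 3.0 kcal/mol in electronic energy, 4.5 kcal/mol with zero-point energy; the correction is +1.5 kcal/mol.

30 steps counted for the class: a median correction of +1.7 kcal/mol, four in five between +1.3 kcal/mol and +2.0 kcal/mol; this step's correction lies inside that range.

The rule to carry over: electronic barrier plus 1.7 kcal/mol gives the barrier with zero-point energy, within 0.4 kcal/mol for at least four in five counted steps.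

3.0 kcal/mol plus 1.7 kcal/mol makes 4.7 kcal/mol; computed: 4.5 kcal/mol; the gap, 0.2 kcal/mol, lies inside the margin.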